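Two bonds have to be made in `CCC(=O)[N-:4][N+:7](C)=[CH2:2].c1csc([C:9]#[CH:6])c1>>CCC(=O)[N:4]1[N:7](C)[CH2:2][CH:6]=[C:9]1c1cccs1`: C2-C6 and N4-C9. The multiple bonds change as well: C2-N7 drops to a single bond, and the triple bond C6-C9 becomes a double bond. As drawn, from left to right, this step is a 1,3-dipolar cycloaddition of an azomethine imine to an alkyne. The azomethine imine `[CH2:2]=[N+:7](C)[N-:4]C(=O)CC` is built on a chain of three atoms, C2, N7 and N4. C2 is a terminal methylene carbon, joined by a double bond to N7. N7 carries the formal positive charge and a methyl group. N4, singly bonded to N7, carries the formal negative charge and a propanoyl group, attached through its carbonyl carbon. The alkyne `[CH:6]#[C:9]c1cccs1` is terminal: C6 bears one hydrogen, and C9 bears a thiophene ring, attached through the ring carbon next to sulfur. The reacting atoms are paired as drawn: the methylene end of the chain meets the hydrogen-bearing alkyne carbon, and the acylated nitrogen meets the thiophene-bearing one. The product `CCC(=O)[N:4]1[C:9](c2cccs2)=[CH:6][CH2:2][N:7]1C` holds a new five-membered ring of N4, N7, C2, C6 and C9, with the two nitrogens adjacent and both formally neutral. C9 now bears N4 and the thiophene ring within a ring double bond, and C2 has become a ring methylene group between N7 and C6. Counted from the separated molecules: electronic energies, gas phase, geometries from B3LYP-D3(BJ)/def2-SVP throughout. The barrier of this step: 12.5 kcal/mol at M06-2X/def2-TZVP; 12.0 kcal/mol at ωB97M-V/def2-TZVP; the move, -0.5 kcal/mol. Eight of ten of the 54 steps of its class computed alike show a move between -1.3 kcal/mol and -0.4 kcal/mol, with a median of -0.8 kcal/mol: this step lies inside that span. What carries over to a next step computed alike is the barrier at M06-2X/def2-TZVP plus the class's median, with an allowance of 0.5 kcal/mol, as an estimate of the barrier at ωB97M-V/def2-TZVP: eight of ten or more of the counted steps lay inside. With nothing added this step's barriers at M06-2X/def2-TZVP and at ωB97M-V/def2-TZVP lie 0.5 kcal/mol apart; the sum with the median, 11.7 kcal/mol, is 0.3 kcal/mol off, within the allowance. The 54 steps counted do not include this step.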